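What happens to the ring and the alkene in this step, and how high is the climb?

Let us take it slowly, starting from the drawing: `O=c1o[cH:4][cH:5][cH:9][cH:3]1.N#CC[CH:1]=[CH2:8]>>N#CC[C@H:1]1[C@@H:3]2C(=O)O[C@@H:4]([CH:5]=[CH:9]2)[CH2:8]1`. On the ring, C3 sits next to the carbonyl carbon of the ester group, and C4 carries the ring oxygen. C5 and C9 stand between those two carbons, with C5 bonded to C4 and C9 bonded to C3. The drawn ring has six atoms, five carbons and one oxygen. On the other partner, C1 carries the cyanomethyl group and C8 is the methylene end, with a methylene between C1 and the cyano group.

Two bonds form, C3-C1 and C4-C8, so the ester group ends up as a bridge between C3 and C4. C1-C8, C3-C9 and C4-C5 drop to single bonds, and C9-C5 rises to a double bond. The new carbon ring runs through C1, C3, C9, C5, C4 and C8.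

As drawn, from left to right, this step is a Diels-Alder reaction of a 2-pyrone with an alkene.

The forecaster reasoned that the carbonyl would leave the ring short of electrons and that C4 would be its most electrophilic site. It reasoned that C8 should be the more nucleophilic end of the alkene. The forecaster expected the C4-C8 bond to run ahead of C3-C1 along the path. It judged that a single stage should carry the whole change, with no intermediate and no second barrier. The forecaster expected a central transition state. It argued that the ring would have to give up some stabilisation; it expected a barrier above that of a simple diene and alkene.

The calculation comes next. The level is B3LYP-D3(BJ)/def2-SVP in the gas phase, the energies are given in electronic energy and a barrier is counted from the complex of the two partners, unless something else is named. For the bonds in play, by bond order is meant the Wiberg bond order in the IAO basis, by charge the IAO charge.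

Does the path run in a single stage?

The blind forecast that the path would run in one stage holds: the path runs in one stage.

Where does the transition state lie?

48% of the stretch of the path in which the bonds change lies before the transition state. The bonds to look at now are C3-C1 and C4-C8: once 48% of the stretch of the path in which the bonds change lies behind, the electronic energy at B3LYP-D3(BJ)/def2-SVP in the gas phase has come to 24.5 kcal/mol above the complex of the two partners; C3-C1 measures 2.28 Å (bond order 0.35), C4-C8 measures 2.11 Å (0.43). On the place of the transition state: the blind forecast that the transition state would be central holds: at the transition state the two forming bonds stand, on average, at 41% of their change in bond order; under 40% counts as early and over 60% as late, so it is central; the per cent of the stretch measures something else, the place on the way.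

And do the two bonds change together or one after the other?

The blind forecast that C4-C8 would change before C3-C1 along the path has the numbers leaning in its favour: they put C4-C8 ahead, though not by enough on every measure for a firm call.

For the height of the climb, the calculation gives a barrier that comes to 27.1 kcal/mol in electronic energy above the complex of the two partners at ωB97M-V/def2-TZVP//B3LYP-D3(BJ)/def2-SVP in the gas phase. Beside it stands a barrier that comes to 24.5 kcal/mol in electronic energy above the complex of the two partners at B3LYP-D3(BJ)/def2-SVP in the gas phase. The blind forecast of 27.0 kcal/mol for the barrier in electronic energy above the complex of the two partners at B3LYP-D3(BJ)/def2-SVP in the gas phase proved 2.5 kcal/mol too high.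

Take C3-C1 and C4-C8 once more: once 98% of the stretch of the path in which the bonds change lies behind, the electronic energy at B3LYP-D3(BJ)/def2-SVP in the gas phase has come to 9.2 kcal/mol below the complex of the two partners; C3-C1 measures 1.77 Å (bond order 0.87), C4-C8 measures 1.60 Å (0.95). From the point at 98% of that stretch the energy has 8.4 kcal/mol yet to fall to the minimum at the product end of the path. The step has a reaction energy that comes to -17.6 kcal/mol in electronic energy between the minima at the two ends of the path at B3LYP-D3(BJ)/def2-SVP in the gas phase.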